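Begin with what the forecaster could see, and what not. It had the structures, the list of bonds that change, the method, the medium and the question asked. It had no number from the calculation. You can stand in its place, because here is the reaction as drawn: `CC(C)(C)O[C@@:1](Oc1ccccc1)([N@H+:4](CC(=O)Nc1ccccc1)Cc1ccc(O)c2ncccc12)[O-:11].[nH:3]1cccc[c:10]1=[O:6]>>c1nc2c(ccc(C[N:4](CC(Nc3ccccc3)=O)[C@:1]([OH:11])(Oc3ccccc3)OC(C)(C)C)c2cc1)O.c1c[n:3][c:10]([OH:6])cc1`

What can you read off this? In the substrate, C1 carries a tert-butoxy group and a phenoxy group. It also carries O11, with a negative charge, and N4, with a positive charge and with H4. The pyridone brings H3 on N3 and a carbonyl oxygen, O6, on C10. On the right, O11 bears the former H3 and O6 bears the former H4, and the formal charges are gone. Two bonds form, O11-H3 and H4-O6, and two break, N4-H4 and N3-H3.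

The change drawn is a proton relay through 2-pyridone which converts a zwitterionic tetrahedral adduct into the neutral form.

What should this cost? The forecaster reasoned that separated charges on adjacent positions were very unfavourable in the gas phase. It argued that neutralising them should release a great deal of energy. It reasoned that the two further oxygens on C1 made the ammonium unusually acidic. The forecaster judged that the ring formed through the bridge would be comfortable. It expected the barrier to come from compressing the two weak contacts and distorting the pyridone.

And the two protons? The forecaster reasoned that the alkoxide was the strongest driving force. It expected H3 to leave N3 first or at least keep pace. The ring should then pull H4 off N4. The forecaster pictured N3-H3 as clearly stretched at the transition state. H4 should hang back a little near N4, with a correspondingly open H4-O6 distance.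

Now to the calculation.

The neural network potential OrbMol v2 produced both geometries and energies. Values are gas-phase free energy (298 K and 1 atm, low modes after Grimme), measured from the path's first minimum; in that minimum the molecules form one complex.

How high is the climb? The step has a barrier of 3.3 kcal/mol. The blind guess of 4.0 kcal/mol for the barrier was 0.7 kcal/mol too high. One conformer and arrangement of the partners was followed, and a lower one may exist.

Next, the bonds themselves. Wiberg bond orders were taken from GFN2-xTB. At the saddle point, the two carbon-oxygen bonds show a bond order of 1.15 for C1-O11 in the transition structure and a bond order of 1.28 for O6-C10.

Where does H4 sit? The reactant has N4-H4 measuring 1.05 Å at the path's start. The transition state has N4-H4 of length 1.42 Å in the transition structure and a bond order of 0.29 for N4-H4. For the partner on the pyridone, the product has H4-O6 of length 0.99 Å in the path's last minimum. The transition state has a bond order of 0.57 for H4-O6 at the saddle and an H4-O6 distance of 1.12 Å at the saddle. The guess of 1.35 Å for H4-O6 came out 0.23 Å too long.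

And H3? The product has an O11-H3 length of 1.00 Å at the product end. The transition state has O11-H3 of length 1.34 Å at the saddle and a bond order of 0.31 for O11-H3. H4-O6 at the saddle point, 1.12 Å, is shorter than O11-H3, 1.34 Å.

That leaves the ring nitrogen. The reactant has N3-H3 of length 1.04 Å at the path's start. The transition state has a bond order of 0.57 for N3-H3 at the saddle point and an N3-H3 distance of 1.17 Å at the transition state. The forecast of 1.25 Å for N3-H3 turned out 0.08 Å too long. The guess that H3 would leave first or at least keep pace did not hold, as H4 is further transferred at the saddle point. The potential aims to copy ωB97M-V with def2-TZVPD. A shift fitted to DFT on similar steps lowered the energy of the saddle point by three tenths of a kcal/mol.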